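Which bonds have to be made and broken in `O[CH2:5][NH2:3].C[C:6](C)=[CH2:7]>>[H]/[N:3]=[CH:5]/O.C[CH:6](C)[CH3:7]`? The steps classed with this one are steps that start from two molecules, taken from a public data set and computed anew; they share one pattern of bonds with it: two carbon-hydrogen bonds form, a carbon-hydrogen bond breaks, a hydrogen-nitrogen bond breaks, a carbon-nitrogen single bond becomes a double bond and a carbon-carbon double bond becomes a single bond. The class takes in which changing bonds share an atom and leaves out all else in a structure; in size the members go up to 10 non-hydrogen atoms. By label, H5-C6 and H3-C7 form, while C5-H5 and N3-H3 break; C5-N3 rises to a double bond and C6-C7 drops to a single bond. What are the two molecules? One is aminomethanol: C5 is a saturated carbon carrying a hydroxyl group, the amino nitrogen N3 and two hydrogens, one of them H5, and N3 carries two hydrogens, one of them H3. The other is isobutene: C6 bears two methyl groups, and C7 is a methylene end. Where does each hydrogen go? H5 goes from C5 to C6, and H3 goes from N3 to C7. At the saddle point the reacting atoms form a ring of six atoms: C5, N3, H3, C7, C6 and H5. What is new in the products? C5 now bears the hydroxyl group, one hydrogen and a double bond to N3, which bears one hydrogen. In isobutane, C6 bears the former H5 and C7 has become a methyl group. B3LYP-D3(BJ)/def2-SVP, gas phase, for energies, geometries and harmonic frequencies alike; in this class two molecules meet at the saddle point, and both barriers count from the separated molecules. No vibration is ever at rest; what all of them keep at absolute zero is the zero-point energy, and its change enters the barrier. In electronic energy the barrier is 31.8 kcal/mol, with zero-point energy 28.3 kcal/mol: this step's correction comes to -3.5 kcal/mol. Among 51 steps of this class the correction runs from -3.7 kcal/mol to -2.8 kcal/mol in four cases of five, with -3.2 kcal/mol as its median; the step told here lies inside that range. A margin of 0.5 kcal/mol around the electronic barrier less 3.2 kcal/mol took in at least four in five of these steps: keep it for a further step. Here: 31.8 kcal/mol less 3.2 kcal/mol leaves 28.6 kcal/mol, against 28.3 kcal/mol computed: 0.3 kcal/mol apart, inside the margin. On the same geometries the more reliable ωB97M-V/def2-TZVP gives this step an electronic barrier of 42.0 kcal/mol.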